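`c1ccc(-[c:7]2[n:10][n:1][cH:4][n:5][n:2]2)nc1.C[C:11]#[CH:3]>>C[C:11]1=[CH:3][C@H:4]2[N:1]=[N:10][C@:7]1(c1ccccn1)[N:2]=[N:5]2`

`Br[c:7]1[n:10][n:1][cH:4][n:5][n:2]1.C[C:11]#[CH:3]>>C[C:11]1=[CH:3][C@H:4]2[N:1]=[N:10][C@:7]1(Br)[N:2]=[N:5]2`

The two reactions drawn here belong to one class: read from left to right, each is a Diels-Alder reaction of an azine with an alkyne.

In both the 2-pyridyl member and the bromo member the alkyne is propyne, with the methyl group on C11 and a hydrogen on the terminal carbon C3. The azine in both is a tetrazine, a six-membered ring of four nitrogens and two carbons, running C7, N10, N1, C4, N5, N2. The two ring carbons are separated on each side by a pair of adjacent nitrogens, and C4 carries a hydrogen. Two bonds form, C7-C11 and C4-C3, joining the ends of the alkyne to the two ring carbons. Every ring atom keeps both of its ring neighbours, so the drawing shows no bond breaking outright. Within the ring, C7-N2, C7-N10, N5-C4 and N1-C4 each drops to a single bond, while N2-N5 and N10-N1 each rises to a double bond. C11-C3, a triple bond in propyne, stands as a double bond in the product. The one group that changes sits on C7: a 2-pyridyl ring, attached through the carbon next to its nitrogen, in the 2-pyridyl member, and a bromine atom in the bromo member. C7 is itself an atom that gains a bond. Each product is bicyclic, with C4 and C7 as bridgeheads linked by three bridges of two atoms each: N1 and N10, N2 and N5, C3 and C11, each bridge drawn with a double bond.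

One set of geometries, from B3LYP-D3(BJ)/def2-SVP, serves both kinds of energy, and the harmonic frequencies come from there too; either member's barrier starts from the separated molecules; which barrier is the lower is said only for gaps over 1.0 kcal/mol; the level B3LYP-D3(BJ)/def2-SVP and the gas phase apply to every barrier here; for the free energies every molecule counts as an ideal gas at 1 atm and 298.15 K; two freely moving molecules have become one body at the saddle point, which trades translation and rotation for vibration, and the free energy counts this trade where the electronic energy does not.

In electronic energy one finds a barrier of 11.4 kcal/mol for the 2-pyridyl member and of 13.3 kcal/mol for the bromo member, a gap of 1.9 kcal/mol with the 2-pyridyl member as the lower.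

The barriers in free energy are 25.2 kcal/mol for the 2-pyridyl member and 25.9 kcal/mol for the bromo member; with 0.7 kcal/mol between the two, the barriers are too close to call.

The change from electronic energy to free energy moves the 2-pyridyl member's barrier by +13.8 kcal/mol and the bromo member's by +12.6 kcal/mol: the gap (the bromo member's barrier less the 2-pyridyl member's) goes from +1.9 kcal/mol to +0.7 kcal/mol and so moves by 1.2 kcal/mol.

For the 50 pairs counted in this class, which 50 reactions make up, the same change of the kind of energy moves a barrier by 13.6 kcal/mol in the median and a pair's gap by 1.3 kcal/mol, sizes without sign; eight of ten gaps move by 1.7 kcal/mol or less; the order that is called in electronic energy, in 22 pairs, stands in free energy in 13, is turned round in none and is too close to call in 9; the count takes in this pair too.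

Should a further pair of this class come up, carry the gap over from electronic energy to free energy unchanged and allow 1.7 kcal/mol, which covers eight cases of ten; a barrier by itself moves by 13.6 kcal/mol in the median, at least twice as far as a gap (1.3 kcal/mol); none of these numbers says how accurate the harmonic treatment is.

Here the gap moves by 1.2 kcal/mol, which is within the allowance of 1.7 kcal/mol; the pair's order, called in electronic energy, comes too close to call in free energy.

How often such an estimate holds was counted on some computed cases of the class; for further cases it may hold less often.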